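The bonds to be made and the bonds that lose order are named by the atom labels in `CC(C)(C)OC(=O)[CH:4]=[N+:7]=[N-:8].CS[CH:9]=[CH2:6]>>CS[C@@H:9]1[N:8]=[N:7][C@H:4](C(=O)OC(C)(C)C)[CH2:6]1`. The step drawn here, read from left to right, is a 1,3-dipolar cycloaddition of a diazo compound to an alkene. The molecule on the left is tert-butyl diazoacetate, `CC(C)(C)OC(=O)[CH:4]=[N+:7]=[N-:8]`. Its carbon C4 carries one hydrogen and the ester group, whose alkoxy oxygen bears the tert-butyl group, and C4 is joined by a double bond to N7. That central nitrogen carries the formal positive charge and is doubly bonded in turn to the terminal nitrogen N8, which carries the formal negative charge. The second molecule is methyl vinyl sulfide, `[CH2:6]=[CH:9]SC`. Its double bond C6-C9 joins a methylene end, C6, to C9, which carries one hydrogen and the methylthio group, attached through sulfur. Two bonds form, and each joins an end of the diazo unit to an end of the alkene. C4-C6 forms between the ester-bearing carbon and the methylene end. N8-C9 forms between the terminal nitrogen and the sulfur-bearing carbon. C4-N7 drops to a single bond, and C6-C9 drops to a single bond. The ester group remains on C4 and the methylthio group remains on C9. What is new in the product is a ring of five atoms, free of formal charges, in which the two nitrogens stand joined by a double bond. C4 and C9 are now stereocentres, and the methylene carbon C6 links them.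

Counted from the separated molecules: electronic energies, gas phase, geometries from B3LYP-D3(BJ)/def2-SVP throughout. -9.9 kcal/mol: by so much this step's barrier moves from B3LYP/def2-SVP, 22.2 kcal/mol, to B3LYP-D3(BJ)/def2-SVP, 12.3 kcal/mol. That move has a median of -8.4 kcal/mol in its class (633 steps computed alike) and runs from -10.2 kcal/mol to -6.8 kcal/mol in eight of ten: this step lies inside that span. In eight of ten or more of these steps the class's median, added to the barrier at B3LYP/def2-SVP, gave the barrier at B3LYP-D3(BJ)/def2-SVP to within 1.8 kcal/mol: on a next step of the class computed alike allow for that much. Tried on this step: 13.8 kcal/mol expected, 12.3 kcal/mol found at B3LYP-D3(BJ)/def2-SVP: off by 1.5 kcal/mol, inside the allowance.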